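Which bonds have to be made and broken in `COC[C@@H:1]([C:5](C)=[O:9])[Si:2](C)(C)C>>COC/[CH:1]=[C:5](/C)[O:9][Si:2](C)(C)C`? Si2-O9 forms and Si2-C1 breaks. As drawn, from left to right, this step is a 1,3-shift of a silyl group from carbon to oxygen.

What do you start from? The reactant, `COC[C@@H:1]([C:5](C)=[O:9])[Si:2](C)(C)C`, is a ketone: C5 carries a double bond to O9, a methyl group and C1. Now look at C1, the carbon next to that carbonyl group. It has four different substituents: C5, the silicon atom Si2, a hydrogen and a methoxymethyl group. It is a stereocentre, drawn with one defined configuration. Si2 bears three methyl groups besides C1, so it belongs to a trimethylsilyl group. How far is the silicon from the oxygen? Walk along the chain: Si2 is bonded to C1, C1 to C5 and C5 to O9. Two atoms, C1 and C5, lie between Si2 and O9, and the two share no bond in the reactant. The arrow carries a single molecule on each side, with no second reagent.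

What else changes besides the two bonds at silicon? C1-C5 rises to a double bond, and C5-O9 drops to a single bond. What do you get? The product, `COC/[CH:1]=[C:5](/C)[O:9][Si:2](C)(C)C`, is a silyl enol ether. C1 now bears the hydrogen, the methoxymethyl group and its double bond to C5, and it is no longer a stereocentre. C5 bears the methyl group and O9, and O9 bears the trimethylsilyl group. As drawn, the methoxymethyl group and the methyl group stand on opposite sides of the new double bond.

Counted from the reactant at its lowest located minimum: electronic energies, gas phase, geometries from B3LYP-D3(BJ)/def2-SVP throughout. At B3LYP/def2-SVP this step's barrier is 36.9 kcal/mol, at B3LYP-D3(BJ)/def2-SVP 37.0 kcal/mol: a move by +0.1 kcal/mol. In its class, 83 steps computed alike, the same change comes to +1.0 kcal/mol in the median and to between +0.1 kcal/mol and +1.7 kcal/mol in eight of ten: this step lies at the lower edge of that span. In eight of ten or more of these steps the class's median, added to the barrier at B3LYP/def2-SVP, gave the barrier at B3LYP-D3(BJ)/def2-SVP to within 0.9 kcal/mol: on a next step of the class computed alike allow for that much. This step's own sum, 37.9 kcal/mol, misses its barrier at B3LYP-D3(BJ)/def2-SVP by 0.9 kcal/mol: within the allowance; without the median added the miss is 0.1 kcal/mol; this step is one of the 83 steps counted.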